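In `C[SiH2:5][CH2:4]/[CH:2]=[CH:8]/C(F)(F)F>>C[SiH2:5][C@@H:8](C(F)(F)F)[CH:2]=[CH2:4]` one bond has to be made and one broken: Si5-C8 forms and Si5-C4 breaks. The reactant is an open chain whose three reacting carbons run C4, C2, C8. Its silicon atom, Si5, is attached to the methylene carbon C4 and carries one methyl group and two hydrogens. C2 and C8 are joined by a double bond, drawn (E), and each of them has one hydrogen. C8 bears the trifluoromethyl group, and C2 stands between C8 and the methylene carbon. The double bond changes place within the three-carbon unit: C2-C8 drops to a single bond and C4-C2 rises to a double bond. In the product, C8 is a stereocentre that now bears silicon next to its hydrogen and the trifluoromethyl group, and C4 is a terminal methylene carbon with no bond to silicon.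

51 reactions that we have computed ourselves make up a card (a summary in numbers, counted over reactions of one class) of this reaction's class: each is, as drawn, a 1,3-silyl shift of an allylsilane; without exception they start from an allylsilane with an (E) group at position 3 and one methyl group and two hydrogens on silicon. A barrier counts from the minimum at the reactant end of the path; all energies are electronic, at ωB97M-V/def2-TZVP//B3LYP-D3(BJ)/def2-SVP in the gas phase. 47.5 kcal/mol is the card's median barrier, and 43.3 kcal/mol to 50.6 kcal/mol holds eight of ten of its barriers. For a member left out, the estimate by the others' median lies 2.5 kcal/mol from its calculated barrier on the mean; it comes within two kcal/mol for 53% of the members. For this reaction, left out of the count, the card says 47.5 kcal/mol. This reaction's calculated barrier is 45.9 kcal/mol. Of the card's barriers eight in ten fill a range, and this one lies inside it. At 1.6 kcal/mol too high, the estimate's miss is smaller than the card's mean error of 2.5 kcal/mol. At the saddle point, Si5-C8 spans 2.32 Å to 2.39 Å over the card's middle eight tenths, is estimated at 2.36 Å and calculated at 2.36 Å; Si5-C4 spans 2.34 Å to 2.46 Å over the card's middle eight tenths, is estimated at 2.42 Å and calculated at 2.38 Å.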